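The forecaster could see the drawn structures and which bonds change, and it could see no computed number. The step as drawn is `O=C(N1C[C@H](N(C[C@](OCC(F)(F)F)([O-:1])[NH2+:6]CCC)C)C[C@H]1C(=O)Oc1c(cccc1)C(O)=O)CCC.c1ccc[c:8](=[O:2])[nH:7]1>>C1[C@H](N(C)C[C@]([NH:6]CCC)(OCC(F)(F)F)[OH:1])C[C@H](N1C(=O)CCC)C(=O)Oc1c(cccc1)C(O)=O.c1cc[n:7][c:8](c1)[OH:2]`.

The drawing shows a proton relay via 2-pyridone that turns a zwitterionic tetrahedral adduct into the neutral form.

On the left, one carbon carries O1 with a formal negative charge and N6 with a formal positive charge. That same carbon also bears a trifluoroethoxy group and a methylene group leading to a tertiary amine. N6 carries a propyl group and two hydrogens, one of them H6. The rest of the substrate is a five-membered nitrogen ring with a butanoyl group on its nitrogen and an aryl ester on a ring carbon, and it holds no reacting atom. The pyridone is a six-membered ring in which N7 bears H7 and the neighbouring C8 bears O2. Two bonds form, O1-H7 and H6-O2, and two break, N6-H6 and N7-H7. On the right of the arrow neither O1 nor N6 bears a formal charge, and N7 carries no hydrogen.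

The forecaster reasoned that separated charges on adjacent groups should be very costly in the gas phase. It expected neutralising that charge pair to release far more energy than tautomerising the pyridone would cost. The forecaster judged that little distortion would be needed. It reasoned that zero-point loss in the two moving protons should trim the free energy barrier further. The forecaster concluded that the barrier should be very small.

The forecaster reasoned that the oxide was the stronger driving partner, so H7 should move first. It expected N7-H7 to be clearly stretched beyond a normal bond. The forecaster expected H6 to stay mainly on N6 and to make a short contact to O2.

The origin of energies and structures is a neural network potential, OrbMol v2. Counting starts at the path's first minimum, with gas-phase free energy (1 atm, 298 K, low modes treated after Grimme); at the reactant end the molecules form a single complex.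

The climb comes out as a 1.1 kcal/mol barrier. The blind guess of 3.0 kcal/mol for the barrier proved 1.9 kcal/mol too high. Next comes a -2.2 kcal/mol reaction energy from the first minimum to the last, the products lying together as one complex. One arrangement and conformer of the partners was followed, and a lower one may exist.

Now the geometry, one picture at a time. In the reactant the computation finds N6-H6 of length 1.05 Å at the start of the path and N7-H7 at 1.06 Å in the path's first minimum. The product side carries an O1-H7 separation of 0.99 Å in the path's last minimum and H6-O2 at 1.01 Å at the path's product end.

Wiberg bond orders were computed with GFN2-xTB. Around H7 the transition state has an O1-H7 bond order of 0.49 at the saddle and an N7-H7 bond order of 0.38. Around H6 it has an N6-H6 bond order of 0.70 and an H6-O2 bond order of 0.19. On the pyridone's carbonyl carbon the same picture has an O2-C8 bond order of 1.38.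

Now the distances in that picture. Around H7 the optimised structure has O1-H7 of length 1.16 Å in the transition state and N7-H7 at 1.34 Å at the saddle point. The forecast of 1.22 Å for N7-H7 ended up 0.12 Å too short. Around H6 it has N6-H6 measuring 1.10 Å at the transition state and H6-O2 at 1.49 Å at the saddle. The forecast of 1.40 Å for H6-O2 lay 0.09 Å too short. The potential approximates ωB97M-V with def2-TZVPD. To match DFT on steps of this kind, the energy of the saddle point was lowered by three tenths of a kcal/mol.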